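`COC(=O)OC[CH2:8][N+:4]#[C-:7]`

Let us start with what sits on the chain. At one end you have a methyl group on an oxygen, and that oxygen belongs to a carbonate group. The carbonate's second single-bonded oxygen carries a two-carbon chain. The chain's far carbon, the methylene carbon C8, bears the isocyano group: C8 is bonded to N4, and N4 is triply bonded to the terminal carbon C7. As drawn, N4 carries a formal positive charge and C7 a formal negative charge.

Now the reaction as drawn: `COC(=O)OC[CH2:8][N+:4]#[C-:7]>>COC(=O)OC[CH2:8][C:7]#[N:4]`.

What do you see when you compare the two sides? Count the atoms and you get the same list on each, so reactant and product are isomers: nothing is added and nothing leaves. Which atom is C8 attached to? On the left it is N4, and on the right it is C7, so C8-C7 forms and C8-N4 breaks. That makes two bonds that change, one forming and one breaking. And the link between N4 and C7? It is drawn as a triple bond on both sides. What differs is which of its ends holds the chain: the nitrogen in the reactant, the carbon in the product. The formal charges are gone as well, since the cyano group of the product is drawn with none. The methyl group, the carbonate group and the neighbouring methylene carbon are drawn alike on both sides, and no hydrogen changes its place. So all the bond changes in this step are confined to three atoms, and the chain that leaves the nitrogen is the same chain that arrives at the carbon.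

How high is the barrier to that change of attachment?

No structure was relaxed in a solvent: each number there rests on single points at the gas-phase geometries and is set against the gas phase; energies are electronic, at B3LYP-D3(BJ)/def2-SVP, the barrier counted from the minimum at the reactant end of the path; 0.5 kcal/mol or less counts as about the same.

For this step the calculation finds a barrier of 43.6 kcal/mol in the gas phase.

In acetonitrile the conductor-like model raises the barrier by 1.0 kcal/mol and SMD raises it by 0.3 kcal/mol: the second counts as about the same as in the gas phase.

In toluene the conductor-like model raises the barrier by 0.5 kcal/mol and SMD leaves it unchanged to the tenth of a kcal/mol: both count as about the same as in the gas phase.

Acetonitrile and toluene leave the barrier about where the other does, 0.5 kcal/mol apart, both in the conductor-like model.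

The charges are IAO charges.

The labelled atoms are the methylene carbon C8 and the nitrogen N4 and terminal carbon C7 of the isocyano group as drawn, and the bonds that change at them are C8-N4, which breaks, and C8-C7, which forms.

Signs aside, the labelled atoms bear about as much charge at the transition state as at the reactant end of the path.

In every 100 steps computed alike whose labelled atoms bear about as much charge, signs aside, at the transition state, acetonitrile in the conductor-like model lowers the barrier in 51, raises it in 16 and leaves it about the same in 33: this step belongs to the 16 with the higher barrier; in SMD acetonitrile leaves this step's barrier about the same.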